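`NC(N)C[CH2:1][CH:6]=[O:9]`

A: On C6 in `NC(N)C[CH2:1][CH:6]=[O:9]>>[O+:9]#[C-:6].NC(N)C[CH3:1]` stand the oxygen O9 and the hydrogen H6: an aldehyde carbon. Next to it lies the methylene C1, and one methylene along the chain comes a carbon with two amino groups.

B: Which bonds have to change?

A: C1-H6 forms, while C6-H6 and C1-C6 break. That leaves `[C-:6]#[O+:9]` and `[CH3:1]CC(N)N`. At the transition state C1, C6 and H6 make a three-membered ring, and C6-O9 lies outside it.

B: What would one expect from the structures alone?

A: The forecaster reasoned that the amino groups lie beyond C1 and cannot stabilise the bridging hydrogen. It expected a barrier like that of a plain aliphatic aldehyde, on the mistaken premise that the carbonyl pi system and a strong formyl carbon-hydrogen bond would both have to be disrupted before the new bonds paid back; in fact the pi bond is kept in carbon monoxide, and the formyl carbon-hydrogen bond, which does break, is comparatively weak.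

B: And the sequence?

A: C6-H6 should loosen before C1-H6 becomes a real bond, with H6 swinging toward C1 while C1-C6 would stay largely intact. C1-C6 would then snap as carbon monoxide departs. The forecaster concluded that the path would run in two stages, hydrogen transfer and then loss of carbon monoxide.

B: And the place of the saddle?

A: The forecaster judged that the transition state would be central, since C6-H6 and C1-C6 would both need stretching.

B: Then to the calculation. On what footing?

A: Energies are given in electronic energy at B3LYP-D3(BJ)/def2-SVP in the gas phase, unless something else is named, and a barrier is counted from the minimum at the reactant end of the path. Also, the bond orders are of Wiberg's kind, in the IAO basis and the charges are IAO charges.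

B: What do C1-H6, C6-H6 and C1-C6 look like near the start?

A: 3% into the stretch of the path in which the bonds change, the electronic energy at B3LYP-D3(BJ)/def2-SVP in the gas phase stands at 24.0 kcal/mol above the minimum at the reactant end of the path; C1-H6 is 2.46 Å long (bond order 0.02), C6-H6 is 1.12 Å long (0.90), C1-C6 is 1.87 Å long (0.85).

B: Where does the transition state lie?

A: The transition state comes at 36% of the stretch of the path in which the bonds change. Looking at C1-C6, at the transition state, C1-C6 is further along than C1-H6, and C1-C6 is further along than C6-H6 at the transition state. The blind forecast that the transition state would be central does not hold: the three forming and breaking bonds have made 17% of their change in bond order at the transition state, on average: by that measure (under 40% early, over 60% late) it is early; where it lies on the way, in per cent of the stretch, is another measure.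

B: How high is it?

A: The calculation gives a barrier in electronic energy above the minimum at the reactant end of the path at ωB97M-V/def2-TZVP//B3LYP-D3(BJ)/def2-SVP in the gas phase that comes to 88.1 kcal/mol. Beside it stands a barrier in electronic energy above the minimum at the reactant end of the path at B3LYP-D3(BJ)/def2-SVP in the gas phase that comes to 85.5 kcal/mol. The blind forecast of 80.0 kcal/mol for the barrier in electronic energy above the minimum at the reactant end of the path at B3LYP-D3(BJ)/def2-SVP in the gas phase lies 5.5 kcal/mol under the calculated value.

B: Do the bonds change together or one after the other?

A: C1-C6 is half changed at 46% of the stretch of the path in which the bonds change, C6-H6 is half changed at 50% of that stretch, and C1-H6 is half changed at 51% of that stretch. For the two bonds to H6, the blind forecast that C6-H6 would change before C1-H6 along the path stays open: the calculation does not settle it. The forecast that the path would run in two stages does not hold: the path runs in one stage.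

B: What do C1-H6 and C1-C6 show further on?

A: Turning to C1-H6, 76% into the stretch of the path in which the bonds change, the electronic energy at B3LYP-D3(BJ)/def2-SVP in the gas phase stands at 24.1 kcal/mol above the minimum at the reactant end of the path; C1-H6 is 1.09 Å long (bond order 0.82), C6-H6 is 1.62 Å long (0.12), C1-C6 is 2.44 Å long (0.13). At 76% of that stretch the path is not yet at its end: the energy there lies 19.0 kcal/mol above the minimum at the product end of the path. The step has a reaction energy in electronic energy between the minima at the two ends of the path at B3LYP-D3(BJ)/def2-SVP in the gas phase that comes to 5.1 kcal/mol.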